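I look at `C=C[C:1]#[N+:3][O-:8].COB(OC)[C:2]#[CH:6]>>C=C[c:1]1[n:3][o:8][c:2](B(OC)OC)[cH:6]1` and name the bonds. C1-C6 forms. O8-C2 forms. Nothing drawn breaks outright: C1-N3 and C6-C2 are triple bonds on the left, and their atoms stay joined on the right. N3 and O8 stay joined as well. So C1, N3, O8, C2 and C6 close up into a ring of five atoms. The boron group with its two methoxy groups stands on C2, the vinyl group stands on C1, and C6 keeps its hydrogen.

The step drawn here, read from left to right, is a 1,3-dipolar cycloaddition of a nitrile oxide to an alkyne.

Two molecules go in and one comes out. I have three questions. How high is the saddle point? From which starting point do I count it? How far does the number move when the method changes on the same geometries?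

From here on, what follows is electronic energy at ωB97M-V/def2-TZVP on geometries from B3LYP-D3(BJ)/def2-SVP in the gas phase, with each barrier counted from the separated molecules, wherever nothing else is named. I commit to the plain case now, with both molecules far apart. The saddle point carries a 12.3 kcal/mol barrier at ωB97M-V/def2-TZVP//B3LYP-D3(BJ)/def2-SVP in the gas phase, in electronic energy, above the separated molecules.

But two partners can also meet before they react. The path has a minimum at its reactant end, the complex of the two. That is a second starting point, and I count from it now. The same saddle point carries an 18.5 kcal/mol barrier at ωB97M-V/def2-TZVP//B3LYP-D3(BJ)/def2-SVP in the gas phase, in electronic energy, above the complex of the two partners.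

I also want the gap between the two zeros at the level of the geometries. Counted from the complex of the two partners the barrier in electronic energy at B3LYP-D3(BJ)/def2-SVP in the gas phase is 8.3 kcal/mol higher than counted from the separated molecules. Keep basis-set superposition in mind: with a double-zeta basis, partners that sit close use each other's basis functions, so the complex and the saddle point both come out a few kcal/mol too low relative to the separated molecules.

That deals with the zero. I turn to the method. I keep every geometry and change the energy evaluation alone. In the calculation, on the geometries optimised at B3LYP-D3(BJ)/def2-SVP, the saddle point's and those of the minima on both sides, the barrier in electronic energy above the separated molecules in the gas phase comes to 6.9 kcal/mol at B3LYP-D3(BJ)/def2-SVP, 10.3 kcal/mol at B3LYP-D3(BJ)/def2-TZVP, 10.0 kcal/mol at PBE0-D3(BJ)/def2-TZVP, 13.2 kcal/mol at ωB97X-D/6-311+G(d,p) and 12.3 kcal/mol at ωB97M-V/def2-TZVP.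

Now I measure each against the level of the geometries. I start with the functional unchanged. Going from B3LYP-D3(BJ)/def2-SVP to B3LYP-D3(BJ)/def2-TZVP//B3LYP-D3(BJ)/def2-SVP, in electronic energy in the gas phase, raises the barrier, counted from the separated molecules, by 3.4 kcal/mol. Next I change the functional. Going from B3LYP-D3(BJ)/def2-SVP to PBE0-D3(BJ)/def2-TZVP//B3LYP-D3(BJ)/def2-SVP, in electronic energy in the gas phase, raises the barrier, counted from the separated molecules, by 3.1 kcal/mol. One more comparison remains. Going from B3LYP-D3(BJ)/def2-SVP to ωB97X-D/6-311+G(d,p)//B3LYP-D3(BJ)/def2-SVP, in electronic energy in the gas phase, raises the barrier, counted from the separated molecules, by 6.3 kcal/mol.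

That leaves the far end of the path. The product `C=Cc1cc(B(OC)OC)on1` has its ring of five atoms closed, with the boron group on it. I read off the two ends.

The step has a reaction energy of -68.7 kcal/mol at B3LYP-D3(BJ)/def2-SVP in the gas phase, in electronic energy, between the minima at the two ends of the path. The path shows a reaction energy of -73.3 kcal/mol at ωB97M-V/def2-TZVP//B3LYP-D3(BJ)/def2-SVP in the gas phase, in electronic energy, between the minima at the two ends of the path.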